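The bonds to be made and broken stand in `C/[N:2]=[C:1](\C1OCCO1)[O:8][c:7]1ccccc1>>C[N:2]([C:1](C1OCCO1)=[O:8])[c:7]1ccccc1`: C7-N2 forms and C7-O8 breaks. The step drawn here, read from left to right, is a Chapman rearrangement.

The reactant is an imidate. Its central carbon, C1, has three neighbours: N2 through a double bond, O8 through a single bond, and the ring carbon of a dioxolane group through another single bond. N2 has two neighbours, C1 and a methyl group. O8 links C1 to C7, and C7 is the carbon of a phenyl ring that bears this oxygen. The phenyl ring has no substituent of its own, and each of its other five carbons carries a hydrogen. The dioxolane group is a saturated five-membered ring with two oxygens. It is attached through the carbon that stands between those two oxygens, and that carbon also carries one hydrogen.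

The product is a tertiary amide, an isomer of the reactant with the same atoms in a new arrangement. N2 has three neighbours: the methyl group, C1 and C7. C1 has kept the dioxolane group and N2, and O8 is now its carbonyl oxygen. O8 has C1 as its one neighbour.

Reading from left to right, the phenyl ring travels from oxygen to nitrogen, and C7 is the atom that changes partner. C7-O8 breaks and C7-N2 forms in the same step. C7 keeps its two neighbours inside the phenyl ring on both sides of the arrow. Two further bonds answer to this move. O8-C1 rises to a double bond. C1-N2 drops to a single bond. The carbon-nitrogen double bond of the imidate thus gives way to the carbon-oxygen double bond of the amide. O8 and N2 are both attached to C1, and C7 passes from one of these atoms to the other. The methyl group on N2 and the dioxolane group on C1 stand at both ends of the reaction, attached as they were. Neither side of the arrow carries a formal charge.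

A bond's progress is the share made of its change in Wiberg bond order from end to end of the path; the energies, electronic, in the gas phase, at B3LYP-D3(BJ)/def2-SVP, count from the minimum at the reactant end of the path. The step has a barrier of 40.9 kcal/mol and a reaction energy of -19.6 kcal/mol. At the saddle point C7-N2 measures 1.88 Å (bond order 0.49) and C7-O8 measures 1.75 Å (bond order 0.53). On the mean the two forming and breaking bonds have come 46% of their way at the saddle point; the 111 steps of its class computed alike show a median of 46%, eight of ten between 45% and 47%: this step lies at that median. These steps split at their median reaction energy, -18.7 kcal/mol: the more downhill half has its saddle points at a median of 46%, the other half at 46%: within a point of each other: in this class the two halves do not part; this step is of the more downhill half. Three classes, computed alike and ordered by their median reaction energies, each with that median and, behind it, the median of how far the bonds have come at its saddle points: a Diels-Alder reaction with an alkyne as the dienophile, 78 steps: -54.9 kcal/mol, 29%; this step's class, 111 steps: -18.7 kcal/mol, 46%; a [1,5]-sigmatropic shift of a silyl group around a cyclopentadiene ring, 209 steps: +1.8 kcal/mol, 51%. Within one point of the median of this step's class: there lie eight of ten or more of its steps, and so much a next step of the class has to allow for.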